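The case begins with a limited view. The forecaster could see the drawn structures and the bonds that change, and it could see no number of the calculation. The step as drawn is `Cn1c(C(F)(F)F)nc2cc(Oc3cccc4ccccc34)[c:8]([Cl:6])cc21.Fc1cc[c:7]([O-:1])cc1>>Cn1c(C(F)(F)F)nc2cc(Oc3cccc4ccccc34)[c:8]([O:1][c:7]3ccc(F)cc3)cc21.[Cl-:6]`. In kind, the step is an attack of an anion at an aromatic carbon that bears a halogen. In the substrate, C8 bears Cl6; in the product, C8 bears O1, and O1 remains bonded to C7 of the fluorinated ring. Thus C8-O1 forms, C8-Cl6 breaks, and chloride is the second product.

The forecaster reasoned that the ring under attack had no nitro or cyano group to hold the charge. The forecaster judged that activation would come only from the fused imidazole ring and its trifluoromethyl group. The forecaster reasoned that attack at C8 would place charge on the positions ortho and para to it, and that this charge would be relieved only indirectly. The forecaster thought the phenoxide a rather weak nucleophile. The forecaster argued that the attraction between the two partners would have to be given up as well. The forecaster inferred a figure for the barrier from these points. For the geometry, the forecaster reasoned that poor charge stabilisation would force the oxygen to come close before chloride departed appreciably. The forecaster expected a stretched carbon-chlorine bond at the transition state and a forming carbon-oxygen bond that would be advanced but long.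

OrbMol v2 (a neural network potential) gave both geometries and energies. Barriers count from the partners' complex, as gas-phase electronic energy, unless noted. How high is the step? The calculation assigns it a 26.5 kcal/mol barrier. The blind guess of 24.0 kcal/mol for the barrier turned out 2.5 kcal/mol too low. The energy of the whole step is a reaction energy that comes to -21.5 kcal/mol between the path's two minima, with the products together as one complex. The path was traced from one initial conformer.

Next come the bonds themselves. GFN2-xTB gave charges and Wiberg bond orders. The optimised transition state has C8-O1 with a bond order of 0.60 at the saddle, C8-Cl6 with a bond order of 0.88 and C7-O1 with a bond order of 1.14. Between the two partners, the substrate has taken up charge at the saddle point, and the 4-fluorophenoxide has given up charge at the transition state.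

What of the distances? For the bond that breaks, the substrate shows a C8-Cl6 distance of 1.74 Å at the path's start, and the saddle point shows C8-Cl6 of length 1.82 Å in the transition state. The forecast of 2.15 Å for C8-Cl6 ended up 0.33 Å too long. The bond that forms appears in the product with C8-O1 measuring 1.37 Å at the path's end, and the saddle point has C8-O1 at 1.68 Å in the transition structure. The guess of 1.85 Å for C8-O1 was 0.17 Å too long. The potential imitates ωB97M-V/def2-TZVPD. The energy of the saddle point was lowered by three tenths of a kcal/mol, a correction fitted to DFT on like steps.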